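`CC(=O)[CH:4]=[N+:5]=[N-:2].CO[C:1](C)=[CH2:6]`

The ring in which the bonds change has five atoms: C4, N5 and N2 from the diazo molecule, C1 and C6 from the alkene. Whole reaction, for reference: `CC(=O)[CH:4]=[N+:5]=[N-:2].CO[C:1](C)=[CH2:6]>>CO[C@:1]1(C)[C@H:4](C(C)=O)[N:5]=[N:2][CH2:6]1`.

The diazo molecule, `CC(=O)[CH:4]=[N+:5]=[N-:2]`, is diazoacetone. Its reacting part is a chain of three atoms, with C4 double-bonded to N5 and N5 double-bonded to N2. The drawing puts a formal plus charge on N5, the central nitrogen, and a formal minus charge on N2, the terminal one. C4 carries one hydrogen and an acetyl group, and the carbonyl carbon of that group is bonded directly to C4. So the carbonyl stands next to a reacting atom and outside the ring.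

The alkene is `CO[C:1](C)=[CH2:6]`, with its double bond between C1 and C6. C1 carries a methoxy group, attached through oxygen, and a methyl group. C6 is a methylene end with two hydrogens. Both substituents of the alkene therefore stand on C1.

Now the bonds. C4-C1 forms, joining the carbon end of the diazo chain to the substituted alkene carbon. N2-C6 forms, joining the terminal nitrogen to the methylene end. C4-N5 drops to a single bond, and C1-C6 drops to a single bond. N5-N2 is drawn as a double bond in both structures.

The product, `CO[C@:1]1(C)[C@H:4](C(C)=O)[N:5]=[N:2][CH2:6]1`, is a neutral pyrazoline. Going round its ring: C1, C4, N5, N2, C6, and back to C1. The acetyl group and the hydrogen stay on C4. The methoxy and methyl groups stay on C1, which now has four bonds to carbon and oxygen. C6 is a ring methylene between N2 and C1. C1 and C4 are both stereocentres as drawn.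

For this reaction's class there is a card, counted over 55 reactions that we computed ourselves; as drawn, each is a 1,3-dipolar cycloaddition of a diazo compound to an alkene, and each has a path that joins its two ends; all of them are computed here along the path that bonds the substituted carbon of the alkene to the carbon end of the dipole, pair a diazo compound with a 1,1-disubstituted alkene, and vary in the group on the diazo carbon and in the second group on the carbon that bears a methyl group. At ωB97M-V/def2-TZVP//B3LYP-D3(BJ)/def2-SVP in the gas phase, all energies are electronic; a barrier counts from the separated molecules. Eight of ten barriers of the card lie between 13.5 kcal/mol and 24.3 kcal/mol; the median is 18.8 kcal/mol. With each member left out in turn, the median of the others misses its barrier by 3.3 kcal/mol on the mean and comes within two kcal/mol for 47% of them. Made without this reaction, the estimate is 18.7 kcal/mol. The barrier from the calculation itself is 26.5 kcal/mol. That lies over the upper end of the span of the card's middle eight tenths. The estimate is 7.8 kcal/mol too low; this miss is larger than the card's mean error, 3.3 kcal/mol. At the saddle point, for C4-C1 the card's middle eight tenths run from 2.23 Å to 2.31 Å, the card's estimate is 2.27 Å, the calculated length 2.27 Å; for N2-C6 the card's middle eight tenths run from 2.04 Å to 2.27 Å, the card's estimate is 2.13 Å, the calculated length 2.05 Å. Judged by how far the bond changes have come, the transition state is central.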